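What could the forecaster see, and what could it not? The forecaster could see the structures of both sides, the bonds that change, the level, the medium and what was asked. It could see no number of the calculation.

What stands on the page? The reaction as drawn is `[CH2:7]=[S+:4][O-:8].CO/[CH:9]=[CH:2]/C=O>>CO[C@@H:9]1[O:8][S:4][CH2:7][C@H:2]1C=O`. As drawn, from left to right, this step is a 1,3-dipolar cycloaddition of a sulfine (a thiocarbonyl oxide) to an alkene. Partner A is `[CH2:7]=[S+:4][O-:8]`, which bears S4, C7 and O8, and partner B is `CO/[CH:9]=[CH:2]/C=O`, which bears C2 and C9.

Which atoms are joined in the two molecules? In partner A, C7 is double-bonded to S4, and S4 carries O8 with its negative charge. In partner B, C2 and C9 are double-bonded to each other, the methoxy group stands on C9 and the formyl group stands on C2.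

What has to happen to reach the product? Two bonds form, C7-C2 and O8-C9. C7-S4 drops to a single bond, and C2-C9 drops to a single bond. S4, O8, C9, C2 and C7 then make up a ring of five atoms, and the formal charges of partner A are gone.

How would the two new bonds be expected to share the work? The forecaster reasoned that the methoxy group and the formyl group would polarise the alkene strongly. It reasoned that C7 should be the nucleophilic end of the dipole, which is probably mistaken, as in a sulfine that end is usually the oxygen. The forecaster expected C7-C2 to lead. It mistakenly thought the formyl group should stabilise the negative charge that develops, though nucleophilic attack at C2 would put that charge on C9, out of conjugation with the formyl group. O8-C9 would form to the carbon bearing the methoxy group, and the forecaster thought that this would disfavour early bonding there. The forecaster concluded that O8-C9 would trail and stay noticeably the longer of the two at the transition state. It guessed a length for each of them.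

How high should the barrier be? The forecaster argued that a sulfine should be a reactive dipole with a small frontier gap to an activated alkene. It expected a penalty in free energy for bringing two molecules together in the gas phase.

What should the transition state look like? The forecaster reasoned that neither bond would be far advanced at that point. The forecaster concluded that the transition state would be central.

Now the height of the climb. What follows is free energy (low modes after Grimme, 1 M) at ωB97M-V/def2-TZVP on geometries from B3LYP-D3(BJ)/def2-SVP in the gas phase wherever nothing else is named, with each barrier counted from the separated molecules. On the geometries optimised at B3LYP-D3(BJ)/def2-SVP, the saddle point's and those of the minima on both sides, the barrier in free energy (low modes after Grimme, 1 M) above the separated molecules in the gas phase comes to 16.4 kcal/mol at B3LYP-D3(BJ)/def2-SVP, 25.0 kcal/mol at B3LYP/6-31G(d), 27.1 kcal/mol at M06-2X/def2-TZVP, 31.0 kcal/mol at ωB97X-D/def2-TZVP and 27.4 kcal/mol at ωB97M-V/def2-TZVP. The blind forecast of 24.0 kcal/mol for the barrier in free energy (low modes after Grimme, 1 M) above the separated molecules at ωB97M-V/def2-TZVP//B3LYP-D3(BJ)/def2-SVP in the gas phase came out 3.4 kcal/mol too low.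

What separates the two ends of the step? Between them the calculation has a -18.7 kcal/mol reaction energy in free energy (low modes after Grimme, 1 M) between the separate, relaxed molecules of the two sides at ωB97M-V/def2-TZVP//B3LYP-D3(BJ)/def2-SVP in the gas phase.

Which frontier pairing has the narrower gap? Partner B has the HOMO of partner B at -6.7 eV at B3LYP-D3(BJ)/def2-SVP, and partner A has the LUMO of partner A at -2.3 eV at B3LYP-D3(BJ)/def2-SVP. The gap from the HOMO of partner B to the LUMO of partner A at B3LYP-D3(BJ)/def2-SVP, 4.4 eV, is smaller than the gap from the HOMO of partner A to the LUMO of partner B at B3LYP-D3(BJ)/def2-SVP, 5.8 eV.

What does the saddle point look like? Its optimised structure is endo, with the formyl group s-cis to the reacting double bond beside it, and it has a C7-C2 distance of 2.22 Å at the transition state. The forecast of 2.22 Å for C7-C2 came out exactly right, which counts as a hit. At the other new bond the calculation finds an O8-C9 distance of 2.12 Å. The forecast of 2.42 Å for O8-C9 came out 0.30 Å too long. For comparison, the product has a C7-C2 distance of 1.53 Å at the product end of the path and an O8-C9 distance of 1.41 Å.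

Which way does charge pass between the partners? By bond order is meant the Wiberg bond order in the IAO basis, by charge the IAO charge, at B3LYP-D3(BJ)/def2-SVP. Partner B has given up 0.12 e of charge at the transition state, and partner A has taken up 0.12 e of charge at the transition state.

How far have the bonds come at the saddle point? The two new bonds show a bond order of 0.36 for C7-C2 at the transition state and a bond order of 0.31 for O8-C9. Among the bonds already present, the calculation has a bond order of 1.38 for C7-S4, a bond order of 1.32 for C2-C9 and a bond order of 1.10 for S4-O8. The path has a single stage. C7-C2 stands at 36% of its change in bond order at the transition state, and O8-C9 stands at 31% of its change in bond order. C7-C2 and O8-C9 are about equally far along at the transition state, with a synchronicity of 0.93 at the transition state. On average the two forming bonds stand at 34% of their change in bond order at the transition state. The blind forecast that the transition state would be central does not hold: the transition state is early.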